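`C/[CH:8]=[CH:9]/[CH2:6][CH2:3]/[CH:5]=[CH:4]/c1ccccc1`

Let's start with the two ends of this chain, because that is where the groups are. C8 carries a methyl group and C4 carries a phenyl ring. Each of these carbons is one partner of a double bond: C8 is joined to C9 at one end, and C4 to C5 at the other. Both double bonds are drawn trans. Between them, C9 and C5 are linked through two methylene carbons, C6 and C3, which are bonded to each other.

Now write the step out and keep your eye on the labels: `C/[CH:8]=[CH:9]/[CH2:6][CH2:3]/[CH:5]=[CH:4]/c1ccccc1>>C[C@@H:8]([CH:9]=[CH2:6])[C@H:4](c1ccccc1)[CH:5]=[CH2:3]`.

What has to change? Go through it atom by atom. On the right, C8 and C4 are bonded to each other, so C8-C4 forms. C6 and C3 have parted, so C6-C3 breaks. One bond forms and one bond breaks, and the two double bonds move as well. C6 is now a methylene end, so C9-C6 rises to a double bond. C3 is the other methylene end, so C3-C5 rises to a double bond. C8-C9 drops to a single bond, and C5-C4 drops to a single bond. You are looking at a Cope rearrangement.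

What becomes of the groups? The methyl group stays on C8 and the phenyl ring stays on C4, but these two carbons are now saturated neighbours, and each is a stereocentre as drawn. You can also see that the phenyl ring starts out attached to a double-bond carbon and ends up on a saturated one.

And the saddle point between the two sides? There the six reacting atoms form a ring, and its shape is a boat.

So how high is the pass?

Each number in a solvent rests on single points at the gas-phase geometries, in electronic energy at B3LYP-D3(BJ)/def2-SVP, and is set against the gas phase; the barrier is counted from the minimum at the reactant end of the path; up to 0.5 kcal/mol counts as about the same.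

For this boat the calculation finds a barrier of 39.3 kcal/mol in the gas phase.

In the conductor-like model acetonitrile raises the barrier by 0.1 kcal/mol and toluene raises it by 0.1 kcal/mol: both count as about the same as in the gas phase.

In SMD acetonitrile raises the barrier by 1.2 kcal/mol and toluene raises it by 1.6 kcal/mol.

Between the conductor-like model and SMD the barrier differs most for toluene: by 1.5 kcal/mol, SMD's being the higher.

The charges are IAO charges.

The labelled atoms are the six chain carbons C8, C9, C6, C3, C5 and C4 as drawn: C8-C4 forms, C6-C3 breaks, C9-C6 and C3-C5 rise to double bonds, and C8-C9 and C5-C4 drop to single bonds.

The labelled atoms bear about as much charge, whatever its sign, at the transition state as at the reactant end of the path.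

Take 100 steps computed alike whose labelled atoms bear about as much charge, signs aside, at the transition state: acetonitrile in the conductor-like model lowers the barrier in 48 of them, leaves it about the same in 35 and raises it in 17; this step is among the 35 with about the same barrier; in SMD acetonitrile raises this step's barrier. B3LYP-D3(BJ)/def2-SVP puts this step's gas-phase barrier too low: on the same geometries ωB97M-V/def2-TZVP gives 47.4 kcal/mol.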